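We put the step on the board: `CC(=CCC/C(=C/[CH:1]=[CH:6]/C(=O)N1CCOCC1)C)C.[CH:5]1=[CH:8]C[CH:3]=[CH:7]1.c1cc(Nc2c(c(c2=O)=O)Nc2ccccc2)ccc1>>CC(=CCC/C(C)=C/[C@@H:1]1[C@H:8]2[CH:5]=[CH:7][C@H:3](C2)[C@H:6]1C(=O)N1CCOCC1)C.c1ccccc1Nc1c(c(=O)c1=O)Nc1ccccc1`.

The forecaster thought that both new bonds would form in one step, though unevenly, with the cyclopentadiene as the diene and the alpha,beta double bond of the amide as the dienophile. The forecaster was shown the structures, the bonds that change, the method and the questions, and no number. It assumed that the diphenylsquaramide would stay unchanged and bind the amide carbonyl oxygen through its two nitrogen-hydrogen donors. It reasoned that nitrogen donation into the carbonyl would weaken its pull on the alkene, so the amide should be a poor acceptor on its own. The forecaster argued that conjugation from the extended substituent on C1 would stabilise the reactant and be partly lost at the transition state. The squaramide was thought to restore much of the electrophilicity by polarising the carbonyl and lowering the acceptor orbital. The forecaster expected the largest coefficient of that orbital on the beta carbon C1. Attack at C1 should therefore come first, with charge flowing from the cyclopentadiene toward the carbonyl. The forecaster expected C1-C8 to be clearly the shorter forming bond at the saddle point and C6-C3 to be the longer one.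

For the barrier, the forecaster reasoned that attractive contacts between the partners would count in the reactant minimum and raise the apparent value. Weak amide activation and lost conjugation should raise the barrier further, while squaramide binding should lower it. The forecaster concluded with one figure from that balance.

Now we turn to the calculation. The reaction is a Diels-Alder reaction of an unsaturated carbonyl compound with a squaramide beside it. The structures and energies were obtained with OrbMol v2 (a neural network potential). The potential approximates ωB97M-V/def2-TZVPD. Geometries and energies both carry a correction from a small network taught on related steps at the potential's target DFT level. The scale is gas-phase electronic energy, from the minimum at the start of the path; in that minimum the molecules lie together as one complex.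

Let us read the drawing before the numbers. C6 carries the amide carbonyl and C1 carries the unsaturated chain. C8 and C3 are the two ring carbons bonded to the methylene of the cyclopentadiene, and C5 and C7 lie between them. C1-C8 and C6-C3 are the new bonds. C5-C7 turns into a double bond, and C1-C6, C8-C5 and C7-C3 each drop to a single bond.

The step as a whole comes with a reaction energy of -15.1 kcal/mol between the path's two minima, the products lying together as one complex. The climb comes out as a 22.0 kcal/mol barrier. The blind forecast of 17.0 kcal/mol for the barrier lies 5.0 kcal/mol under the calculated value. The barrier starts from one conformer and arrangement of the partners, and a lower one is not ruled out.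

Next we go to the geometries. In the product we read C1-C8 measuring 1.57 Å in the path's last minimum and C6-C3 measuring 1.57 Å at the end of the path. GFN2-xTB provided the Wiberg bond orders. We go over the transition state bond by bond. It shows a C1-C6 bond order of 1.39 at the transition state, a C8-C5 bond order of 1.42 and a C5-C7 bond order of 1.40. Beside these stands a C7-C3 bond order of 1.49. The forming bonds carry a C1-C8 bond order of 0.38 and a C6-C3 bond order of 0.27.

What remains is their lengths. The optimised structure shows C1-C8 at 2.07 Å in the transition structure. The forecast of 2.08 Å for C1-C8 is 0.01 Å longer than the calculated value. C6-C3 at the transition state, 2.32 Å, is longer than C1-C8, 2.07 Å. The blind guess of 2.50 Å for C6-C3 at the saddle is 0.18 Å longer than the calculated value. A hydrogen bond that is not drawn joins a hydrogen on nitrogen of the diphenylsquaramide to a carbonyl oxygen (two bonds from C6) at all three points. The drawing leaves out a hydrogen bond from another hydrogen on nitrogen of the diphenylsquaramide to a carbonyl oxygen (two bonds from C6), present at all three points. The carbonyl group on the alkene lies under the diene (endo), and the other approach is not told here.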